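`CO[C-:5]([CH:4]=[CH2:1])[N+:8]#[C:2]C>>CO[C:5]1=[CH:4][CH2:1][C:2](C)=[N:8]1`

`C[C:2]#[N+:8][C-:5](c1cccc([N+](=O)[O-])c1)[CH:4]=[CH2:1]>>C[C:2]1=[N:8][C:5](c2cccc([N+](=O)[O-])c2)=[CH:4][CH2:1]1`

Each of the two reactions drawn here, read from left to right, is a 1,5-electrocyclisation of a C-vinyl nitrile ylide.

The single change between the two structures is the group on C5: the methoxy member carries a methoxy group there, bound through its oxygen atom, and the 3-nitrophenyl member carries a benzene ring, bound through a ring carbon, with a nitro group meta to that attachment. All else in the two reactants is drawn alike. Each reactant holds an open chain running C1, C4, C5, N8, C2. C1 is the terminal methylene carbon of a vinyl group and is double-bonded to C4, which is attached to C5. C5 bears a formal negative charge and is bound to N8, which bears a formal positive charge and is triple-bonded to C2. C2 carries a methyl group. In both members the reaction joins the two ends of this chain: C2-C1 forms, and no bond breaks. C5-C4 rises to a double bond, and C4-C1 drops to a single bond. As drawn, C2-N8 is a triple bond in the reactant and a double bond in the product, while C5-N8 is a single bond on both sides. The varied group therefore sits on an end of C5-C4, on an atom outside the new bond; C5 is next to C4 and N8, which are bonded to C1 and C2 respectively. Each product contains a five-membered ring with one nitrogen atom. The methyl group and the varied group stand on the two ring carbons bonded to that nitrogen.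

The barriers are given in electronic energy, in the gas phase; no structure is optimised anew for either level: the geometries are those of B3LYP-D3(BJ)/def2-SVP; for either member a barrier is the height above the reactant at its lowest located minimum; gaps of 1.0 kcal/mol or less are left uncalled.

The methoxy member's barrier stands at 11.2 kcal/mol and the 3-nitrophenyl member's at 12.5 kcal/mol at B3LYP/def2-SVP; between the two lies a gap of 1.3 kcal/mol, the methoxy member being the lower.

The barriers at B3LYP-D3(BJ)/def2-SVP are 10.1 kcal/mol for the methoxy member and 11.7 kcal/mol for the 3-nitrophenyl member: the two lie 1.6 kcal/mol apart, and the methoxy member has the lower barrier.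

With the change of level the methoxy member's barrier moves by -1.1 kcal/mol and the 3-nitrophenyl member's by -0.8 kcal/mol; the 3-nitrophenyl member's barrier less the methoxy member's makes a gap of +1.3 kcal/mol before the change and of +1.6 kcal/mol after, a move of 0.3 kcal/mol.

With 112 pairs of 98 reactions of this class counted, the sizes of the moves have these medians: 1.1 kcal/mol for a barrier, 0.4 kcal/mol for a gap; for eight of ten gaps the move is 0.8 kcal/mol or less; of the 61 pairs whose gap is called at B3LYP/def2-SVP, the order at B3LYP-D3(BJ)/def2-SVP is the same in 47, the reverse in none and too close to call in 14; the count takes in this pair too.

For a further pair of this class, the estimate of the gap at B3LYP-D3(BJ)/def2-SVP is the gap at B3LYP/def2-SVP, to within 0.8 kcal/mol in eight cases of ten; a single barrier is another matter: its median move, 1.1 kcal/mol, is at least twice the gap's, 0.4 kcal/mol; how true either level is lies outside these numbers.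

Worked on this pair: a move of 0.3 kcal/mol, within the allowance of 0.8 kcal/mol; the methoxy member has the lower barrier at B3LYP/def2-SVP and at B3LYP-D3(BJ)/def2-SVP alike: the order holds.

How often such an estimate holds was counted on some computed cases of the class; for further cases it may hold less often.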